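Question: trace the anion `CC(C)Cc1c[c:1]2[o:3][n:2][c:8]([C:10](=[O:4])[O-:6])c2cc1F` along its path to `CC(C)Cc1cc([O-])c(C#N)cc1F` and `O=C=O`, and state where the transition state lies and in what order the bonds change.

Answer: Two bonds have to break, C10-C8 and N2-O3, and the drawing has no bond that forms: `CC(C)Cc1c[c:1]2c(cc1F)[c:8]([C:10](=[O:4])[O-:6])[n:2][o:3]2>>CC(C)Cc1c[c:1]([O-:3])c([C:8]#[N:2])cc1F.[C:10](=[O:4])=[O:6]`. C10-C8 ties the carboxylate carbon C10 to the ring carbon C8. N2-O3 links the two heteroatoms of the ring. The anion holds a five-membered ring fused to a benzene ring, and the benzene ring bears a fluorine atom and a branched alkyl group. Reading round the ring by the labels, C8 is bonded to N2, N2 to O3, and O3 to C1, which belongs to the benzene ring. The negative charge is drawn on O6 on the left of the arrow and on O3 on the right. On the right, C10 carries O4 and O6 as the two double bonds of carbon dioxide, C8 and N2 make up the cyano group, and O3 stays on C1. The five-membered ring is gone there.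

The step drawn here, read from left to right, is a Kemp decarboxylation, in which a 1,2-benzisoxazole-3-carboxylate loses carbon dioxide as the N-O bond breaks, drawn as one step.

Following the path takes energies and bond orders. For the energies, unless the sentence names something else, read every energy as electronic energy at B3LYP-D3(BJ)/ma-def2-SVP (with p functions on hydrogen) in a conductor-like polarizable continuum model of acetonitrile and every barrier as measured from the minimum at the reactant end of the path; the geometries were optimised in that medium too. For the bonds, by bond order is meant the Wiberg bond order in the IAO basis, by charge the IAO charge.

The pairs to watch are C10 with C8 and N2 with O3: at 50% of the stretch of the path in which the bonds change, the electronic energy at B3LYP-D3(BJ)/ma-def2-SVP (with p functions on hydrogen) in a conductor-like polarizable continuum model of acetonitrile is 21.0 kcal/mol above the minimum at the reactant end of the path, with C10-C8 at 1.75 Å (bond order 0.58), N2-O3 at 2.06 Å (0.45).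

Where does the transition state lie? The transition state is reached at 56% of the stretch of the path in which the bonds change. How high does the path stand there? The calculation gives a barrier of 21.5 kcal/mol at B3LYP-D3(BJ)/ma-def2-SVP (with p functions on hydrogen) in a conductor-like polarizable continuum model of acetonitrile, in electronic energy, above the minimum at the reactant end of the path. Beside it stands a barrier of 29.4 kcal/mol at ωB97M-V/def2-TZVP//B3LYP-D3(BJ)/ma-def2-SVP (with p functions on hydrogen) in a conductor-like polarizable continuum model of acetonitrile, in electronic energy, above the minimum at the reactant end of the path.

Do C10-C8 and N2-O3 break together or one after the other? Along the path C10-C8 lags behind N2-O3. In terms of the stretch, N2-O3 reaches half of its change at 44% of the stretch of the path in which the bonds change, and C10-C8 reaches half of its change at 59% of that stretch.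

How far along are the two bonds at the transition state, counted as a pair? The two breaking bonds have made 57% of their change in bond order at the transition state, on average: by that measure (under 40% early, over 60% late) it is central; where it lies on the way, in per cent of the stretch, is another measure. The path runs in one stage.

Back to the pairs C10 with C8 and N2 with O3: at 100% of the stretch of the path in which the bonds change, the electronic energy at B3LYP-D3(BJ)/ma-def2-SVP (with p functions on hydrogen) in a conductor-like polarizable continuum model of acetonitrile is 5.4 kcal/mol above the minimum at the reactant end of the path, with C10-C8 at 2.29 Å (bond order 0.07), N2-O3 at 2.52 Å (0.05). At 100% of that stretch the path is not yet at its end: the energy there lies 27.4 kcal/mol above the minimum at the product end of the path. The step as drawn comes with a -22.0 kcal/mol reaction energy at B3LYP-D3(BJ)/ma-def2-SVP (with p functions on hydrogen) in a conductor-like polarizable continuum model of acetonitrile, in electronic energy, between the minima at the two ends of the path.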